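Notes to self on this one. Start at the reactant end of the path, where nothing has changed yet and every bond is as drawn. The labelled reaction: `C[C@H:8](C1CCCC1)[C:4](=O)[N:1]=[N+:3]=[N-:2]>>C[C@H:8](C1CCCC1)[N:1]=[C:4]=O.[N:3]#[N:2]`. As drawn, from left to right, this step is a Curtius rearrangement.

Go through the reactant atom by atom. It is a single molecule, an acyl azide. C4 is the carbonyl carbon: it carries a doubly bonded oxygen, which has no label, and two single bonds, one to C8 and one to N1. N1 opens the azide chain, which runs from N1 through N3 to N2. As drawn, N3 has a positive formal charge, N2 a negative one, and N1 none. C8 is the stereocentre right next to the carbonyl carbon. Besides C4, it bears a methyl group, a hydrogen and a cyclopentyl group, so it has three carbon neighbours and one hydrogen. The cyclopentyl group is a saturated ring of five carbons, attached through one ring carbon.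

Now the other end of the reaction as drawn. There are two product molecules, an isocyanate and dinitrogen. In the isocyanate, C8 is bonded to N1, N1 is doubly bonded to C4, and C4 is still doubly bonded to its oxygen. The dinitrogen is made of N3 and N2. Neither product carries a formal charge as drawn.

Reading the changes off the two sides: C8-N1 forms. C8-C4 breaks. N1-N3 breaks. So two bonds break and one forms, and C8 ends up attached to nitrogen in place of carbon. C4-N1 rises to a double bond. N3-N2 is drawn double on the left and triple on the right. The methyl group, the hydrogen and the cyclopentyl group stay on C8, and the stereo mark at C8 is written the same on both sides, with N1 standing where C4 stood.

A bond's progress is the share made of its change in Wiberg bond order from end to end of the path; the energies, electronic, in the gas phase, at B3LYP-D3(BJ)/def2-SVP, count from the minimum at the reactant end of the path. 33.6 kcal/mol is the barrier, -47.6 kcal/mol the reaction energy. The saddle point has C8-N1 at 2.20 Å (bond order 0.15), C8-C4 at 1.60 Å (bond order 0.76) and N1-N3 at 1.78 Å (bond order 0.49). There the three forming and breaking bonds have come 34% of their way on the mean; in its class, 222 steps computed alike, the median is 34% and eight of ten lie between 33% and 36%: this step lies at that median. Of these steps the half with a reaction energy of -47.6 kcal/mol or under has its saddle points at a median of 34%, the other half at 34%: within a point of each other: in this class the two halves do not part; this step is of the more downhill half. Three classes computed alike, in the order of their median reaction energies, each with that median and with the median of how far the bonds have come at its saddle points: this step's class, 222 steps: -47.6 kcal/mol, 34%; a 1,4-shift of a hydrogen from the syn alkyl group of a carbonyl oxide to its end oxygen, 39 steps: -17.0 kcal/mol, 43%; a retro-Diels-Alder loss of an alkyne from a 7-oxanorbornadiene to a furan, 198 steps: +11.1 kcal/mol, 60%. Within 2 points of the median of this step's class: there lie eight of ten or more of its steps, and so much a next step of the class has to allow for. With the geometries unchanged, a better level, ωB97M-V/def2-TZVP, gives this step a barrier of 25.8 kcal/mol and a reaction energy of -55.5 kcal/mol. At ωB97M-V/def2-TZVP the median reaction energy for this step's class would be about -56 kcal/mol in place of -47.6 kcal/mol.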